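The one bond to be made in `COC(=O)[C:3]([C:4](C(C)C)=[CH2:7])=[N+:1]=[N-:6]>>COC(=O)[C:3]1=[C:4](C(C)C)[CH2:7][N:6]=[N:1]1` is C7-N6, and no bond has to be broken. The step drawn here, read from left to right, is a 1,5-electrocyclisation of a vinyldiazo compound to a 3H-pyrazole. The reactant is a methyl ester whose alpha carbon, C3, is the diazo carbon. C3 bears two nitrogen atoms in a row: N1 is the inner atom, with a formal positive charge, and N6 is the terminal atom, with a formal negative charge. The other neighbour of C3 is C4, an alkene carbon that carries an isopropyl group and a double bond to C7, a methylene end. N6, N1, C3, C4 and C7 make up an open chain of five atoms, with N6 and C7 as its ends. The product is a five-membered ring that has two adjacent nitrogen atoms and carries no formal charges. C7-N6 closes this ring, joining the methylene end to the terminal nitrogen. C7-C4 drops to a single bond, and C7 is now a ring methylene bonded to C4 and N6. C4-C3 rises to a double bond within the ring. N1 is joined to C3 by a single bond and to N6 by a double bond. Electronic energies in the gas phase are used throughout; the geometries come from B3LYP-D3(BJ)/def2-SVP and stay the same at both levels; a reaction energy is the difference between the reactant and the product, each at its lowest located minimum. This step's reaction energy reads -5.0 kcal/mol at B3LYP-D3(BJ)/def2-SVP and -11.7 kcal/mol at ωB97M-V/def2-TZVP; the shift is -6.7 kcal/mol. In this class, with 97 steps counted, the median shift is -6.7 kcal/mol, with eight of ten between -7.8 kcal/mol and -5.7 kcal/mol; this step, one of those counted, lies inside that span. On a further step of the class, the reaction energy at ωB97M-V/def2-TZVP is estimated as the one at B3LYP-D3(BJ)/def2-SVP less 6.7 kcal/mol, usually to within 1.1 kcal/mol, that span's farthest reach from its median; the margin tells how well the one level can stand in for the other in this class, not how accurate either is. On this step -5.0 kcal/mol less 6.7 kcal/mol gives -11.7 kcal/mol, which is the value computed at ωB97M-V/def2-TZVP to the tenth.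

How often such an estimate holds was counted on some computed cases of the class; for further cases it may hold less often.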